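`C/[N+:2]([CH2-:5])=[CH:8]/[C:9](C)=O.C/[CH:3]=[CH:4]\OC(F)(F)F`

Bonds to make: C8-C3 and C5-C4, in `C/[N+:2]([CH2-:5])=[CH:8]/[C:9](C)=O.C/[CH:3]=[CH:4]\OC(F)(F)F>>C[N:2]1[CH2:5][C@H:4](OC(F)(F)F)[C@H:3](C)[C@H:8]1[C:9](C)=O`. Bonds to break: none as drawn, and C3-C4 and N2-C8 each drop to a single bond. Reading the drawing, the dipole `[CH2-:5]/[N+:2](C)=[CH:8]\[C:9](C)=O` has N2 in the middle, with a methyl group on it. One end, C5, is the methylene end, and the other end, C8, carries the acetyl group. On the alkene `C/[CH:3]=[CH:4]\OC(F)(F)F`, C3 bears a methyl group and C4 the trifluoromethoxy group. The product `CC(=O)[C@@H]1[C@@H](C)[C@@H](OC(F)(F)F)CN1C` holds a five-membered ring with one nitrogen in it. The step drawn here, read from left to right, is a 1,3-dipolar cycloaddition of an azomethine ylide to an alkene. The saddle point of this path has the endo shape, with the acetyl carbonyl group s-cis to the N2-C8 double bond.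

What I need to pin down: how high does this saddle point stand? From which starting point is that height counted? How far does the number move when the level changes, and when a solvent comes in? And where does the step end up?

Convention, once, for my later self: energies are given in electronic energy at ωB97M-V/def2-TZVP//B3LYP-D3(BJ)/def2-SVP in the gas phase and a barrier is counted from the separated molecules, unless something else is named. For the height itself, the calculation gives a 7.3 kcal/mol barrier at ωB97M-V/def2-TZVP//B3LYP-D3(BJ)/def2-SVP in the gas phase, in electronic energy, above the separated molecules. That number starts from the two partners kept apart. The reactant end of the path is a minimum of its own, the complex of the two partners, and it offers a second place to start. The same saddle point then carries a 14.5 kcal/mol barrier at ωB97M-V/def2-TZVP//B3LYP-D3(BJ)/def2-SVP in the gas phase, in electronic energy, above the complex of the two partners. How far apart do the two zeros lie? Counted from the complex of the two partners the barrier in electronic energy at B3LYP-D3(BJ)/def2-SVP in the gas phase is 9.4 kcal/mol higher than counted from the separated molecules. The depth of the complex is no sharp number here: in a double-zeta basis close partners borrow each other's basis functions, and that lowers both the complex and the transition state by a few kcal/mol against the separated molecules. All of these numbers belong to one saddle point, and each is correct for its own zero.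

Now keep the geometries fixed and change the level. Side by side, the barrier in electronic energy above the separated molecules in the gas phase, always with the saddle point and the minima on both sides as optimised at B3LYP-D3(BJ)/def2-SVP, comes to 3.0 kcal/mol at B3LYP-D3(BJ)/def2-SVP, 7.5 kcal/mol at B3LYP-D3(BJ)/def2-TZVP, 2.1 kcal/mol at PBE0-D3(BJ)/def2-SVP, 4.9 kcal/mol at ωB97X-D/def2-SVP and 7.3 kcal/mol at ωB97M-V/def2-TZVP. Next, each one against the level that built the geometries. Swap the basis set, and from B3LYP-D3(BJ)/def2-SVP to B3LYP-D3(BJ)/def2-TZVP//B3LYP-D3(BJ)/def2-SVP the barrier, counted from the separated molecules, rises by 4.5 kcal/mol; both barriers are in electronic energy in the gas phase. Swap the functional on the original basis, and from B3LYP-D3(BJ)/def2-SVP to PBE0-D3(BJ)/def2-SVP//B3LYP-D3(BJ)/def2-SVP the barrier, counted from the separated molecules, moves by 0.9 kcal/mol: the two values count as about the same; both barriers are in electronic energy in the gas phase. With a third functional on that basis, from B3LYP-D3(BJ)/def2-SVP to ωB97X-D/def2-SVP//B3LYP-D3(BJ)/def2-SVP the barrier, counted from the separated molecules, rises by 1.9 kcal/mol; both barriers are in electronic energy in the gas phase.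

Last comes the medium, with two solvents and two continuum models for each. Taking the first solvent, the barrier, counted from the separated molecules, rises by 1.6 kcal/mol on the way from the gas phase into a conductor-like polarizable continuum model of toluene, at B3LYP-D3(BJ)/def2-SVP, in electronic energy, and the barrier, counted from the separated molecules, rises by 1.7 kcal/mol on the way from the gas phase into the SMD (solvation model based on density) continuum model of toluene, at B3LYP-D3(BJ)/def2-SVP, in electronic energy. Taking the second, the barrier, counted from the separated molecules, rises by 3.0 kcal/mol on the way from the gas phase into a conductor-like polarizable continuum model of acetonitrile, at B3LYP-D3(BJ)/def2-SVP, in electronic energy, and the barrier, counted from the separated molecules, rises by 2.6 kcal/mol on the way from the gas phase into the SMD (solvation model based on density) continuum model of acetonitrile, at B3LYP-D3(BJ)/def2-SVP, in electronic energy.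

Where does the step lead? The step has a reaction energy of -49.6 kcal/mol at ωB97M-V/def2-TZVP//B3LYP-D3(BJ)/def2-SVP in the gas phase, in electronic energy, between the minima at the two ends of the path. The path has a reaction energy of -41.3 kcal/mol at B3LYP-D3(BJ)/def2-SVP in the gas phase, in electronic energy, between the minima at the two ends of the path.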